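Notes to self on one step, drawn from left to right: `[CH:8]#[N+:9][O-:1].CC(=O)C1=CC(=O)[CH:7]=[CH:3]C1=O>>CC(=O)C1=CC(=O)[C@H:7]2[O:1][N:9]=[CH:8][C@H:3]2C1=O`.

The forecaster reasoned that the double bond between C3 and C7 should be strongly electron-poor because both carbons sit next to a carbonyl group. As drawn, from left to right, this step is a 1,3-dipolar cycloaddition of a nitrile oxide to an alkene. Partner A is `[CH:8]#[N+:9][O-:1]`, which bears O1, C8 and N9, and partner B is `CC(=O)C1=CC(=O)[CH:7]=[CH:3]C1=O`, which bears C3 and C7.

Reading the drawing, partner A is a chain of three heavy atoms, C8, N9 and O1, with a hydrogen on C8, a positive formal charge on N9 and a negative formal charge on O1. Partner B is a six-membered ring with two ring carbonyl groups. C7 is bonded to one carbonyl carbon and C3 to the other. The acetyl group stands on the ring carbon next to the carbonyl carbon that is bonded to C3, and that ring carbon keeps its own double bond. C8-C3 forms, O1-C7 forms, and C3-C7 drops to a single bond. The product carries a new five-membered ring of O1, N9, C8, C3 and C7, fused to the six-membered ring at C3 and C7, with a double bond between N9 and C8.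

The forecaster mistook the carbon end of partner A for the nucleophilic end, which in a nitrile oxide is the oxygen, and reasoned that the carbon end should meet C3 as an electrophilic alkene carbon. From that mistaken premise it reasoned that the oxygen end should be the less reactive terminus. The forecaster expected the forming carbon-carbon bond to be more advanced at the transition state and the forming carbon-oxygen bond to be the longer of the two. The forecaster thought that distorting the two partners should cost energy, and it thought that a good match in electron demand should keep the barrier from the complex moderate. The forecaster concluded that an exothermic step with both bonds still long should have an early transition state.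

Now the calculation. The optimised transition state has a single imaginary frequency of 415i cm-1. How long are the two forming bonds at that point? The carbon-carbon contact stands at a C8-C3 distance of 2.13 Å at the transition state. The forecast of 2.20 Å for C8-C3 proved 0.07 Å too long, which counts as a hit. The carbon-oxygen contact stands at an O1-C7 distance of 2.34 Å. The forecast of 2.50 Å for O1-C7 proved 0.16 Å too long. For comparison, the closed ring has a C8-C3 distance of 1.52 Å at the product end of the path and an O1-C7 distance of 1.46 Å. C8-C3 makes up 75% of the stretching of the two forming bonds in the imaginary mode, and O1-C7 makes up 25% of the stretching of the two forming bonds in the imaginary mode.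

Next question: how far have the bonds come? The charges are IAO charges and the bond orders are of Wiberg's kind, in the IAO basis, at B3LYP-D3(BJ)/def2-SVP. The two new bonds show a bond order of 0.33 for C8-C3 at the transition state and a bond order of 0.22 for O1-C7. The bonds already present in the drawing carry a bond order of 2.13 for C8-N9, a bond order of 1.52 for C3-C7 and a bond order of 1.45 for N9-O1. C8-C3 stands at 34% of its change in bond order, and O1-C7 stands at 24% of its change in bond order. On average the two forming bonds stand at 29% of their change in bond order, with a synchronicity of 0.82 at the transition state. The blind forecast that the transition state would be early holds: the saddle point is early. Along the path the bonds change in one stage.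

What do the frontier orbitals look like? Partner A has the HOMO of partner A at -7.5 eV at B3LYP-D3(BJ)/def2-SVP and the LUMO of partner A at 0.3 eV at B3LYP-D3(BJ)/def2-SVP. Partner B has the HOMO of partner B at -7.4 eV at B3LYP-D3(BJ)/def2-SVP and the LUMO of partner B at -4.1 eV at B3LYP-D3(BJ)/def2-SVP. The gap from the HOMO of partner B to the LUMO of partner A at B3LYP-D3(BJ)/def2-SVP, 7.7 eV, is larger than the gap from the HOMO of partner A to the LUMO of partner B at B3LYP-D3(BJ)/def2-SVP, 3.5 eV.

Which way does charge go? Partner A has given up 0.06 e of charge at the transition state, and partner B has taken up 0.06 e of charge at the transition state. Atom by atom, the charges come in pairs, reactant end beside transition state. In partner A the carbon end shows C8 with a charge of -0.18 e at the reactant end of the path, then C8 with a charge of -0.12 e at the transition state. Its oxygen end shows O1 with a charge of -0.34 e at the reactant end of the path, then O1 with a charge of -0.27 e at the transition state. In partner B the calculation has C3 with a charge of -0.16 e at the reactant end of the path, then C3 with a charge of -0.18 e at the transition state. The other alkene carbon shows C7 with a charge of -0.14 e at the reactant end of the path, then C7 with a charge of -0.14 e at the transition state.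

Energies now. What follows is electronic energy with zero-point energy at ωB97M-V/def2-TZVP on geometries from B3LYP-D3(BJ)/def2-SVP in the gas phase, with each barrier counted from the complex of the two partners, wherever nothing else is named. One breakdown of the cost starts from the separated molecules: the 18.2 kcal/mol of electronic energy to distort partner A, the 4.7 kcal/mol of electronic energy to distort partner B and the electronic interaction energy of -16.2 kcal/mol between them add up to the barrier of 6.7 kcal/mol in electronic energy above the separated molecules at B3LYP-D3(BJ)/def2-SVP in the gas phase. The electronic distortion energy of partner B at B3LYP-D3(BJ)/def2-SVP in the gas phase, 4.7 kcal/mol, is smaller than that of partner A, 18.2 kcal/mol. The step as a whole comes with a -32.1 kcal/mol reaction energy at ωB97M-V/def2-TZVP//B3LYP-D3(BJ)/def2-SVP in the gas phase, in electronic energy with zero-point energy, between the minima at the two ends of the path. The climb out of the complex comes to a barrier of 16.6 kcal/mol at ωB97M-V/def2-TZVP//B3LYP-D3(BJ)/def2-SVP in the gas phase, in electronic energy with zero-point energy, above the complex of the two partners. The blind forecast of 11.0 kcal/mol for the barrier in electronic energy with zero-point energy above the complex of the two partners at ωB97M-V/def2-TZVP//B3LYP-D3(BJ)/def2-SVP in the gas phase proved 5.6 kcal/mol too low.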